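Notes to self, starting from the drawing: `CC(=O)N[c:2]1nc[cH:4][n:7][n:1]1.Clc1ccc([C:9]#[CH:5])cc1>>CC(=O)N[c:2]1nc[cH:4][cH:5][c:9]1-c1ccc(Cl)cc1.[N:7]#[N:1]`. Partner A is `CC(=O)N[c:2]1nc[cH:4][n:7][n:1]1`, which bears N1, C2, C4 and N7, and partner B is `[CH:5]#[C:9]c1ccc(Cl)cc1`, which bears C5 and C9. On partner A the acetylamino group hangs on C2, which sits between N1 and another ring nitrogen. C4 carries only a hydrogen, and N7 is its nitrogen neighbour. On partner B, C9 bears the chlorophenyl group and C5 is the terminal carbon with its hydrogen, so the two alkyne ends differ. Two bonds form, C2-C9 and C4-C5, and two break, C2-N1 and N7-C4. N1 and N7 leave as dinitrogen. C9 ends up bonded to C2, so the chlorophenyl group lands next to the acetylamino group in the product.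

As drawn, from left to right, this step is a Diels-Alder reaction of a triazine or pyridazine with an alkyne in which dinitrogen leaves in the same kinetic step. From the saddle point the path followed at this level leads down to the aromatic ring and dinitrogen and passes the bicyclic adduct's geometry without stopping at a minimum.

By bond order is meant the Wiberg bond order in the IAO basis, by charge the IAO charge, at B3LYP-D3(BJ)/def2-SVP. Open questions for this step: Which of the two new bonds has come further at the saddle point? Do the two ring bonds stretch at the same pace? Where between reactant and product does the saddle point lie? Which partner gives electrons, what does bending each partner cost, how high is the barrier, and where does the step end?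

Geometry comes next. For the two ring bonds, the reactant end has C2-N1 measuring 1.35 Å at the reactant end of the path and N7-C4 measuring 1.33 Å. The saddle point shows lengths of 2.64 Å for C2-C9 and 1.85 Å for C4-C5 and 1.38 Å for C2-N1 and 1.41 Å for N7-C4 at the transition state.

Now the bond orders of the new bonds: the bond order of C4-C5 at the transition state, 0.55, is larger than that of C2-C9, 0.15. In terms of progress, C4-C5 stands at 39% of its change in bond order at the transition state, and C2-C9 stands at 12% of its change in bond order. Along the path C2-C9 lags behind C4-C5. Turning to the ring bonds, C2-N1 stands at 9% of its change in bond order at the transition state, and N7-C4 stands at 20% of its change in bond order. Along the path N7-C4 and C2-N1 change together. On average the four forming and breaking bonds stand at 20% of their change in bond order at the transition state, and the saddle point is early. The path runs in two stages through a single transition state, with no minimum between them.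

For the energies from here on, unless the sentence names something else, read every energy as electronic energy at ωB97M-V/def2-TZVP on geometries from B3LYP-D3(BJ)/def2-SVP in the gas phase and every barrier as measured from the separated molecules.

Which partner gives electrons? Partner B has given up 0.05 e of charge at the transition state, and partner A has taken up 0.05 e of charge at the transition state. On the orbital side, the gap from the HOMO of partner B to the LUMO of partner A at B3LYP-D3(BJ)/def2-SVP, 4.1 eV, is smaller than the gap from the HOMO of partner A to the LUMO of partner B at B3LYP-D3(BJ)/def2-SVP, 5.4 eV.

What does the bending cost? The electronic distortion energy of partner A at B3LYP-D3(BJ)/def2-SVP in the gas phase, 20.8 kcal/mol, is larger than that of partner B, 11.7 kcal/mol. Once bent, the two partners meet with an electronic interaction energy of -17.0 kcal/mol between the two distorted partners at the transition state at B3LYP-D3(BJ)/def2-SVP in the gas phase.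

How high is the climb? The calculation gives a barrier of 24.2 kcal/mol at ωB97M-V/def2-TZVP//B3LYP-D3(BJ)/def2-SVP in the gas phase, in electronic energy, above the separated molecules. For comparison, the geometry method alone has a barrier of 15.6 kcal/mol at B3LYP-D3(BJ)/def2-SVP in the gas phase, in electronic energy, above the separated molecules.

In the calculation the step ends at a -97.4 kcal/mol reaction energy at ωB97M-V/def2-TZVP//B3LYP-D3(BJ)/def2-SVP in the gas phase, in electronic energy, between the separate, relaxed molecules of the two sides.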